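The starting molecule `[CH3:6][CH2:3][O:9][CH2:7]C#N` carries a cyano group on C7, which also bears the hydrogen H7. C7 is joined through the ether oxygen O9 to the methylene carbon C3, and C3 holds the methyl carbon C6. With labels the step is written `N#C[CH2:7][O:9][CH2:3][CH3:6]>>[CH4:6].[N-]=C=[CH:7][O+:9]=[CH2:3]`.

What has to happen can be read from the two sides. C7-H7 breaks, C6-C3 breaks, and C6-H7 forms, so that methane `[CH4:6]` leaves. The remaining fragment `[CH2:3]=[O+:9][CH:7]=C=[N-]` is drawn with a positive formal charge on O9 and a negative one on the nitrogen, and C3-O9 rises to a double bond, as does the bond from C7 to the cyano carbon, while the carbon-nitrogen triple bond drops to a double bond. The reacting atoms H7, C7, O9, C3 and C6 make up a ring of five atoms in the transition state.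

What would one expect from these structures alone? The forecaster reasoned that a saturated methyl carbon should be a poor acceptor for the hydrogen and a poor leaving group. It reasoned that the carbon-carbon bond would therefore have to stretch a long way before the hydrogen could be captured. The forecaster expected C6-C3 to change before C6-H7, and it expected a path over one transition state that would show two distinguishable stages. The forecaster thought that a charge-separated product with an oxonium centre should lie very high in the gas phase. It concluded that the transition state should be late and that the barrier should be enormous.

Two conventions are needed for the walk along the path. On energies, barriers are counted from the minimum at the reactant end of the path; unless something else is named they are given in electronic energy, in the gas phase, at B3LYP-D3(BJ)/def2-SVP. On the bonds, by bond order is meant the Wiberg bond order in the IAO basis, by charge the IAO charge.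

Where do the three changing bonds stand near the reactant end of the stretch? The calculation places the atoms as follows: 6% into the stretch of the path in which the bonds change, the electronic energy at B3LYP-D3(BJ)/def2-SVP in the gas phase stands at 42.4 kcal/mol above the minimum at the reactant end of the path; C6-H7 is 2.00 Å long (bond order 0.03), C7-H7 is 1.09 Å long (0.88), C6-C3 is 2.01 Å long (0.91).

The next thing to look at is the hydrogen on the product side of the top, together with the distance between the methyl carbon and C3. There, 74% into that stretch the energy stands at 75.3 kcal/mol; C6-H7 is 1.13 Å long (bond order 0.85), C7-H7 is 1.80 Å long (0.11), C6-C3 is 2.45 Å long (0.12).

Where does the top of the path lie? According to the calculation, the transition state lies at 48% of the stretch of the path in which the bonds change. On its position, the blind forecast that the transition state would be late does not hold: judged by how far the bond changes have come, the transition state is central.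

Do the bonds change one after the other? For the carbon-carbon bond, C6-C3 is half changed at 43% of the stretch of the path in which the bonds change. For the bond that the hydrogen makes to the methyl carbon, C6-H7 is half changed at 46% of that stretch. On the sequence, the blind forecast that C6-C3 would change before C6-H7 along the path stays open: the calculation does not settle it.

How many stages does the path have? On its shape, the forecast that the path would run in two stages does not hold: the path has a single stage.

How high is the top? The calculation gives an 84.9 kcal/mol barrier in electronic energy above the minimum at the reactant end of the path at B3LYP-D3(BJ)/def2-SVP in the gas phase. With the second functional on the same geometry it gives a 92.0 kcal/mol barrier in electronic energy above the minimum at the reactant end of the path at ωB97M-V/def2-TZVP//B3LYP-D3(BJ)/def2-SVP in the gas phase. On the height, the blind forecast of 85.0 kcal/mol for the barrier in electronic energy above the minimum at the reactant end of the path at B3LYP-D3(BJ)/def2-SVP in the gas phase came out 0.1 kcal/mol too high, which counts as a hit.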